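`CS(=O)(=O)[C:9]([CH:1]=[CH2:6])=[CH2:7].N#C/[CH:4]=[CH:2]/C#N`

Two bonds have to be made: C6-C4 forms and C7-C2 forms. Nothing is broken outright. Within the diene `CS(=O)(=O)[C:9]([CH:1]=[CH2:6])=[CH2:7]`, C6-C1 drops to a single bond, C9-C7 drops to a single bond, and C1-C9 rises to a double bond. In the partner `N#C/[CH:4]=[CH:2]/C#N`, C4-C2 drops to a single bond. C9 carries the methylsulfonyl group; C4 and C2 each carry a cyano group. The product `CS(=O)(=O)[C:9]1=[CH:1][CH2:6][C@@H:4](C#N)[C@H:2](C#N)[CH2:7]1` is a cyclohexene, with the two cyano groups on neighbouring ring carbons.

What does the passage look like at its top? At the saddle point the reacting atoms C1, C6, C4, C2, C7 and C9 form a ring of six atoms. The saddle point and the minima on both sides were optimised at B3LYP-D3(BJ)/def2-SVP in the gas phase; every other level enters as a single point on those structures.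

A sceptic now wants to know what a quoted barrier is worth. How high is it, and how does the answer depend on the level that is asked? Before any energy is named, the convention has to be fixed: barriers are counted from the separated molecules; unless something else is named they are given in electronic energy, in the gas phase, at B3LYP-D3(BJ)/def2-SVP.

With that settled, the geometry's own level yields a 9.6 kcal/mol barrier in electronic energy above the separated molecules at B3LYP-D3(BJ)/def2-SVP in the gas phase. The next level to ask gives a 9.3 kcal/mol barrier in electronic energy above the separated molecules at PBE0-D3(BJ)/def2-TZVP//B3LYP-D3(BJ)/def2-SVP in the gas phase. Then comes the third level, still with the geometry's own basis set, and its answer is a 13.6 kcal/mol barrier in electronic energy above the separated molecules at ωB97X-D/def2-SVP//B3LYP-D3(BJ)/def2-SVP in the gas phase. The fourth level returns a 15.9 kcal/mol barrier in electronic energy above the separated molecules at ωB97X-D/def2-TZVP//B3LYP-D3(BJ)/def2-SVP in the gas phase.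

What lies on the far side of the saddle point? The calculation finds a reaction energy in electronic energy between the separate, relaxed molecules of the two sides at B3LYP-D3(BJ)/def2-SVP in the gas phase that comes to -47.4 kcal/mol. The second level has a reaction energy in electronic energy between the separate, relaxed molecules of the two sides at PBE0-D3(BJ)/def2-TZVP//B3LYP-D3(BJ)/def2-SVP in the gas phase that comes to -53.4 kcal/mol. The third has a reaction energy in electronic energy between the separate, relaxed molecules of the two sides at ωB97X-D/def2-SVP//B3LYP-D3(BJ)/def2-SVP in the gas phase that comes to -56.3 kcal/mol. The fourth has a reaction energy in electronic energy between the separate, relaxed molecules of the two sides at ωB97X-D/def2-TZVP//B3LYP-D3(BJ)/def2-SVP in the gas phase that comes to -50.4 kcal/mol.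

How does each barrier stand against that of the geometry's own level? Taken in the same order, going from B3LYP-D3(BJ)/def2-SVP to PBE0-D3(BJ)/def2-TZVP//B3LYP-D3(BJ)/def2-SVP, in electronic energy in the gas phase, moves the barrier, counted from the separated molecules, by 0.3 kcal/mol, which counts as about the same. For the third level, going from B3LYP-D3(BJ)/def2-SVP to ωB97X-D/def2-SVP//B3LYP-D3(BJ)/def2-SVP, in electronic energy in the gas phase, raises the barrier, counted from the separated molecules, by 4.0 kcal/mol. For the fourth, going from B3LYP-D3(BJ)/def2-SVP to ωB97X-D/def2-TZVP//B3LYP-D3(BJ)/def2-SVP, in electronic energy in the gas phase, raises the barrier, counted from the separated molecules, by 6.3 kcal/mol.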